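Question: in `CN(C)C(=O)C(C)(C)[C:2]#[CH:5].C[S:3][OH:7]>>CN(C)C(=O)C(C)(C)/[CH:2]=[CH:5]/[S@:3](C)=[O:7]`, which bonds are made and broken, how high is the barrier, and what allowance does a next step of its class need?

Answer: C2-H7 and C5-S3 must be made, and O7-H7 must be broken. As drawn, from left to right, this step is a syn addition of a sulfenic acid to an alkyne over five centres, giving the vinyl sulfoxide.

The alkyne `[CH:5]#[C:2]C(C)(C)C(=O)N(C)C` is terminal: C5 carries one hydrogen, and C2 carries a carbon that bears two methyl groups and the carbonyl carbon of a dimethylamide group. In the sulfenic acid `C[S:3][OH:7]`, S3 bears a methyl group and O7, and O7 bears H7. O7 gives up H7 to C2, the inner alkyne carbon, and S3 binds to C5, the terminal one. In the product `CN(C)C(=O)C(C)(C)/[CH:2]=[CH:5]/[S@:3](C)=[O:7]`, C2-C5 is drawn double, with S3 trans to the substituted carbon on C2. S3 is now a stereocentre, drawn with its methyl group, C5 and a double bond to O7.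

Counted from the separated molecules: electronic energies, gas phase, geometries from B3LYP-D3(BJ)/def2-SVP throughout. The barrier of this step: 7.8 kcal/mol at B3LYP-D3(BJ)/def2-SVP; 10.4 kcal/mol at B3LYP-D3(BJ)/def2-TZVP; the move, +2.6 kcal/mol. The moves of 338 steps computed alike in its class have the median +1.7 kcal/mol; eight of ten moves range from +1.2 kcal/mol to +2.8 kcal/mol: this step lies inside that span. Take the barrier at B3LYP-D3(BJ)/def2-SVP of a next step computed alike and add the median of its class; the barrier at B3LYP-D3(BJ)/def2-TZVP should lie within 1.1 kcal/mol of that: eight of ten or more of the steps counted came within the allowance. With no median added, this step's two barriers, 7.8 kcal/mol and 10.4 kcal/mol, are 2.6 kcal/mol apart; the median puts the sum at 9.5 kcal/mol, a distance of 0.9 kcal/mol: within the allowance. This step belongs to the 338 steps counted.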